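`C[C:7](=[O:10])[C:3](c1ccncc1)=[C:5]=[O:2].[CH:1]#[CH:9]>>C[c:7]1[o:10][cH:1][cH:9][c:5](=[O:2])[c:3]1-c1ccncc1`

`C[C:7](=[O:10])[C:3](C(F)(F)F)=[C:5]=[O:2].[CH:1]#[CH:9]>>C[c:7]1[o:10][cH:1][cH:9][c:5](=[O:2])[c:3]1C(F)(F)F`

Each of the two reactions drawn here, read from left to right, is a [4+2] cycloaddition of an alpha-oxoketene with an alkyne to a 4H-pyran-4-one.

The 4-pyridyl member and the trifluoromethyl member share the alkyne, ethyne, with its carbons C1 and C9. They also share the frame of the alpha-oxoketene: an acetyl group, whose carbonyl carbon C7 bears a methyl group and the oxygen O10, is attached to C3, and C3 is doubly bonded to C5, which is doubly bonded to O2. In both members two new bonds form, O10-C1 and C5-C9, and no bond breaks outright. The triple bond C1-C9 becomes a double bond. O10-C7 drops to a single bond, C3-C5 drops to a single bond, and C7-C3 rises to a double bond. The one group that is changed sits on C3: a 4-pyridyl ring in the one member, a trifluoromethyl group in the other. C3 forms no new bond itself, but it stands next to C5, an atom of the new bond C5-C9, and its own bonds to C5 and C7 are rewritten. Each product holds a six-membered ring of five carbon atoms and one oxygen atom. Its atoms run O10, C1, C9, C5, C3, C7, with O2 as a carbonyl oxygen on C5 and the varied group still on C3.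

Every barrier below is an electronic energy in the gas phase; both members' barriers are counted from the separated molecules; no structure is optimised anew for either level: the geometries are those of B3LYP-D3(BJ)/def2-SVP; at 1.0 kcal/mol or less a gap counts as too close to call.

For the 4-pyridyl member the barrier at B3LYP-D3(BJ)/def2-SVP is 17.0 kcal/mol, for the trifluoromethyl member it is 15.1 kcal/mol: the trifluoromethyl member has the lower barrier, by 1.9 kcal/mol.

At ωB97M-V/def2-TZVP the calculation gives 23.1 kcal/mol for the 4-pyridyl member and 22.4 kcal/mol for the trifluoromethyl member, a gap of 0.7 kcal/mol: too close to call.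

Between B3LYP-D3(BJ)/def2-SVP and ωB97M-V/def2-TZVP the two barriers move by +6.1 kcal/mol (the 4-pyridyl member) and +7.3 kcal/mol (the trifluoromethyl member); the trifluoromethyl member's barrier less the 4-pyridyl member's makes a gap of -1.9 kcal/mol before the change and of -0.7 kcal/mol after, a move of 1.2 kcal/mol.

Over 299 counted pairs, made of 216 reactions of this class, the same change of level moves a barrier by 7.6 kcal/mol in the median and a pair's gap by 0.5 kcal/mol, sizes without sign; eight of ten gaps move by 0.9 kcal/mol or less; counted over the 196 pairs whose gap is called at B3LYP-D3(BJ)/def2-SVP: the same order at ωB97M-V/def2-TZVP in 168, the other order in none, too close to call in 28; the count takes in this pair too.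

As for a further pair of this class, the gap at ωB97M-V/def2-TZVP is estimated as the gap at B3LYP-D3(BJ)/def2-SVP, plus or minus 0.9 kcal/mol in eight cases of ten; against a gap's 0.5 kcal/mol, a barrier's own median move is 7.6 kcal/mol: twice as much or more; these numbers leave aside how near either level comes to the truth.

This pair's own move of the gap, 1.2 kcal/mol, lies beyond the 0.9 kcal/mol that covers eight cases of ten; and the order that is called at B3LYP-D3(BJ)/def2-SVP cannot be called at ωB97M-V/def2-TZVP.

How often such an estimate holds was counted on some computed cases of the class; for further cases it may hold less often.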